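`C/[N+:5]([CH2-:7])=[CH:1]/[C:3](C)=[O:8].C[C:10]#[C:9]Br`

The forecaster thought at once of a ring closing between a three-atom unit and a triple bond. I retell its line before I look at any number.

What I can read off the drawings comes first. One molecule has N5 in the middle, with a methyl group on it. On one side of N5 stands C7, a bare methylene end with the formal negative charge. On the other side stands C1, which carries the acetyl group through C3, and C3 is double-bonded to O8. The other molecule is an alkyne. C9 bears the bromine and C10 bears a methyl group. To fix the names: partner A is `[CH2-:7]/[N+:5](C)=[CH:1]\[C:3](C)=[O:8]`, which bears C1, C3, N5, C7 and O8, and partner B is `C[C:10]#[C:9]Br`, which bears C9 and C10. In the product `C[C:3](=[O:8])[C@@H:1]1[C:9](Br)=[C:10](C)[CH2:7][N:5]1C` a five-membered ring is drawn. C1-C9 forms. C7-C10 forms. I commit to that and move on.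

Now the forecaster's reasoning. The forecaster reasoned that the acetyl group should pull electron density away from C1, so that the charge would sit mainly on C7, a premise that is probably mistaken, since the acetyl group stabilises the negative charge on C1 and O8 instead. It reasoned from that premise that C7 should be the readier end to attack. The forecaster thought that bromine and methyl would push the alkyne carbons in opposite directions, but that the attack of C7 on C10 should outweigh this. It therefore expected C7-C10 to be the shorter of the two contacts at the saddle point, and C1-C9 the longer. On the barrier, the forecaster argued that bending a linear alkyne and loosening the acetyl conjugation would cost energy, while the strong new bonds would pay some of it back. The forecaster judged that forming two carbon-carbon bonds from an alkyne should release much energy, so the saddle point should come early, with both contacts still long.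

That is the forecast. Now I take the optimised saddle point, where the acetyl carbonyl group is s-cis to the reacting double bond beside it, one item at a time.

I begin with the geometry at the acetyl-bearing end. The optimised structure has C1-C9 measuring 2.50 Å at the transition state. On this contact, the forecast of 2.45 Å for C1-C9 came out 0.05 Å too short, which counts as a hit. Next the methylene end, where I find C7-C10 measuring 2.42 Å. The forecast of 2.25 Å for C7-C10 came out 0.17 Å too short. Setting the two side by side, C1-C9 at the transition state, 2.50 Å, is longer than C7-C10, 2.42 Å. For scale, the finished ring has C1-C9 measuring 1.52 Å at the product end of the path and C7-C10 measuring 1.52 Å.

How far have the bonds come in electronic terms? A convention is needed here: the charges are IAO charges and the bond orders are of Wiberg's kind, in the IAO basis, at B3LYP-D3(BJ)/def2-SVP. With that fixed, C1-C9 has made 19% of its change in bond order at the transition state, and C7-C10 has made 22% of its change in bond order. The alkyne itself shows C9-C10 with a bond order of 2.53. The calculation also returns a synchronicity of 0.93 at the transition state, and the path has a single stage. As to where the saddle point lies along the path, the blind forecast that the transition state would be early holds: the transition state is early.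

Now the energies. I state the convention once: the level is PBE0-D3(BJ)/def2-TZVP//B3LYP-D3(BJ)/def2-SVP in the gas phase and the energies are given in electronic energy, unless something else is named; a barrier is counted from the complex of the two partners. What does it cost to shape each partner? In the analysis of the fragments, the electronic distortion energy of partner B at B3LYP-D3(BJ)/def2-SVP in the gas phase, 11.4 kcal/mol, is larger than that of partner A, 7.2 kcal/mol. Against that cost stands an electronic interaction energy of -15.3 kcal/mol between the two distorted partners at the transition state at B3LYP-D3(BJ)/def2-SVP in the gas phase. The end of the path comes next, with a -67.1 kcal/mol reaction energy in electronic energy between the minima at the two ends of the path at PBE0-D3(BJ)/def2-TZVP//B3LYP-D3(BJ)/def2-SVP in the gas phase. The climb is my final item, and the computed path has a barrier of 11.5 kcal/mol in electronic energy above the complex of the two partners at PBE0-D3(BJ)/def2-TZVP//B3LYP-D3(BJ)/def2-SVP in the gas phase. For the height of that climb, the blind forecast of 14.0 kcal/mol for the barrier in electronic energy above the complex of the two partners at PBE0-D3(BJ)/def2-TZVP//B3LYP-D3(BJ)/def2-SVP in the gas phase came out 2.5 kcal/mol too high.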